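`C[C@@H:8](O)C[C:5](N)=[O:1]`

Begin with the ring of four atoms in which the bonds change: at the saddle point of this step, C8, C5, O1 and H8 form it. Where do these atoms sit? Read the step as drawn: `C[C@@H:8](O)C[C:5](N)=[O:1]>>C[C@@:8]1(O)C[C@@:5]1(N)[OH:1]`. The steps classed with this one are steps that start from one molecule, taken from two public data sets and computed anew; they share one pattern of bonds with it: a carbon-carbon bond forms, a hydrogen-oxygen bond forms, a carbon-hydrogen bond breaks and a carbon-oxygen double bond becomes a single bond. For the class it counts which bonds change and which of them share an atom, nothing else in the molecule; no member has more than 10 non-hydrogen atoms.

What do you have on the left? The reactant is a primary amide on an open chain of four carbons: a methyl group, then C8, then a methylene group, then C5. C8 is an alcohol carbon: it bears the methyl group, a hydroxyl group, H8 and the methylene group. C5 is the amide carbon: it bears an amino group, the doubly bonded O1 and that same methylene group. Which bonds change? C8-H8 breaks and O1-H8 forms, which carries H8 from C8 to O1. C5-O1 drops to a single bond. C8-C5 forms between the two carbons that flank the methylene group. And what is new in the product? You now have a three-membered carbon ring of C8, the methylene carbon and C5. C8 bears the methyl and hydroxyl groups and has no hydrogen left; C5 bears the amino group and a new hydroxyl group, made of O1 and the former H8.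

Both barriers count from the minimum at the reactant end of the path, at B3LYP-D3(BJ)/def2-SVP, with geometries and harmonic frequencies of that level, as an ideal gas at 298.15 K and 1 atm; in this class one molecule passes through the saddle point. A free energy of activation holds more than the electronic barrier: the changes in zero-point energy and thermal enthalpy, and the entropy change times minus the temperature. This step's barrier: 85.5 kcal/mol in electronic energy, 82.9 kcal/mol in free energy; the correction is -2.6 kcal/mol. Over 96 counted steps of the class: a median correction of -2.3 kcal/mol, -3.3 kcal/mol to -1.1 kcal/mol for four in five; this step's correction lies inside that range. An estimate for a further step of the class: its electronic barrier with 2.3 kcal/mol taken off, give or take 1.2 kcal/mol; at least four counted steps in five bear that out. Tried on this step: 85.5 kcal/mol with 2.3 kcal/mol taken off comes to 83.2 kcal/mol; the calculation gives 82.9 kcal/mol: 0.3 kcal/mol off, inside the margin.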